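Take the bonds that have to be made and broken in this step, and read them off the labels: `c1cc([C:2]2=[CH:4][C:7](=[O:1])[C:10](=[O:8])[O:9]2)ccn1>>c1cc([C:2]([CH:4]=[C:7]=[O:1])=[O:9])ccn1.[C-:10]#[O+:8]`. As drawn, from left to right, this step is a loss of carbon monoxide from a furan-2,3-dione to an alpha-oxoketene.

Which bonds have to go? Two break: O9-C10 and C10-C7. Does anything new have to be joined? No pair of atoms that stands apart in the reactant ends up bonded, so every other change is a change of order between atoms already linked.

Now look at the reactant, `[O:1]=[C:7]1[CH:4]=[C:2](c2ccncc2)[O:9][C:10]1=[O:8]`. You have a five-membered ring of C2, C4, C7, C10 and O9. O9 is the one ring oxygen, bonded to C2 and to C10. C10 is a carbonyl carbon, with O8 outside the ring, and its neighbour C7 is a carbonyl carbon too, with O1. C2 and C4 are joined by the ring's double bond. What sits at these two atoms? C4 bears one hydrogen, and C2 bears the substituent, a pyridine ring attached through the carbon opposite its nitrogen. That pyridine ring takes no part in the bond changes as drawn.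

Where does C10 end up? With O8 it leaves as carbon monoxide, `[C-:10]#[O+:8]`: C10-O8, drawn double in the ring compound, is drawn triple in this small molecule, and C10 is bonded to nothing else.

What stays behind is an open chain, `[O:1]=[C:7]=[CH:4][C:2](=[O:9])c1ccncc1`. O9-C2 rises to a double bond, which gives a ketone at C2, still carrying the pyridine ring. C4-C2 drops to a single bond, and C7-C4 rises to a double bond. C7 now bears C4 and O1 by double bonds, the ketene end of the chain, and C4 keeps its hydrogen.

Gas phase, electronic energies, barriers from the reactant at its lowest located minimum; the geometries come from B3LYP-D3(BJ)/def2-SVP. -0.3 kcal/mol: by so much this step's barrier moves from B3LYP/def2-SVP, 27.9 kcal/mol, to B3LYP-D3(BJ)/def2-SVP, 27.6 kcal/mol. In its class, 219 steps computed alike, the same change comes to -0.5 kcal/mol in the median and to between -1.0 kcal/mol and -0.2 kcal/mol in eight of ten: this step lies inside that span. The class's median move, -0.5 kcal/mol, is small: what counts on a next step of this class computed alike is the allowance: the barrier at B3LYP/def2-SVP with the median added came within 0.5 kcal/mol of the barrier at B3LYP-D3(BJ)/def2-SVP in eight of ten or more of these steps. This step's own sum, 27.4 kcal/mol, misses its barrier at B3LYP-D3(BJ)/def2-SVP by 0.2 kcal/mol: within the allowance.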